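`C1CC1C[C:4](CC1CC1)=[O+:9][O-:1]`

As a synthetic chemist I start with the bonds. C4-O1 forms, and C4-O9 drops to a single bond. O1 stays attached to O9 on both sides of the drawing.

Here is the reaction as drawn: `C1CC1C[C:4](CC1CC1)=[O+:9][O-:1]>>C1CC1C[C:4]1(CC2CC2)[O:1][O:9]1`.

The step drawn here, read from left to right, is a closure of a carbonyl oxide to a dioxirane.

Take the left side atom by atom. C4 is the carbon in the middle, and it carries two identical arms, each a methylene group joined to a cyclopropane ring. O9 is joined to C4 through a double bond and carries the formal positive charge. O1 is bonded to O9 alone, at the end of the chain, and carries the formal negative charge. So the new bond joins the end oxygen back onto the carbon.

On the right side, both oxygens are bonded to C4 and to each other, and the formal charges are gone. That drawing holds a new three-membered ring of one carbon and two oxygens. The two cyclopropane rings are drawn the same on both sides, and no bond in either arm is drawn as changing.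

Anyone planning around a species like this wants two things: how much energy the step asks for, and where on the way the transition state sits.

To follow the bonds, bond orders are Wiberg bond orders in the IAO basis. For the energies, the level is B3LYP-D3(BJ)/def2-SVP in the gas phase and the energies are given in electronic energy, unless something else is named; a barrier is counted from the minimum at the reactant end of the path.

How high is the barrier for this step? This step carries a barrier of 22.5 kcal/mol in electronic energy above the minimum at the reactant end of the path at B3LYP-D3(BJ)/def2-SVP in the gas phase, and beside it stands a barrier of 20.0 kcal/mol in electronic energy above the minimum at the reactant end of the path at ωB97M-V/def2-TZVP//B3LYP-D3(BJ)/def2-SVP in the gas phase.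

Where does the transition state lie? The transition state comes at 7% of the stretch of the path in which the bonds change.

The bond to look at there is C4-O1, the one being made. 7% into the stretch of the path in which the bonds change, the electronic energy at B3LYP-D3(BJ)/def2-SVP in the gas phase stands at 22.5 kcal/mol above the minimum at the reactant end of the path; C4-O1 is 2.01 Å long (bond order 0.36).

How far has the bond change come at that saddle point? Judged by how far the bond change has come at the transition state, 12% (under 40% early, over 60% late), the transition state is early; the per cent of the stretch says where it lies on the way, which is another measure.

Now for the shape of the whole route. The path runs in one stage.

Where along the stretch does C4-O1 reach its midway mark? C4-O1 is half changed at 41% of the stretch of the path in which the bonds change.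

One more stop on this walk, and again the bond to read is C4-O1. 79% into the stretch of the path in which the bonds change, the electronic energy at B3LYP-D3(BJ)/def2-SVP in the gas phase stands at 1.5 kcal/mol above the minimum at the reactant end of the path; C4-O1 is 1.59 Å long (bond order 0.81).

The point at 79% of that stretch is not the path's end: its energy stands 20.5 kcal/mol above the minimum at the product end of the path. The calculation gives a reaction energy of -19.0 kcal/mol in electronic energy between the minima at the two ends of the path at B3LYP-D3(BJ)/def2-SVP in the gas phase.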